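How high is the barrier for this step, and what can I read off the drawing before any energy comes in? Here is the step: `[Pd:2](<-[P:1](C(C)C)(C(C)C)C(C)C)([CH2:6][CH2:4]c1cc2c(n(CC)cc(C(=O)O)c2=O)nc1N1CCCC1)[Cl:5]>>[PdH:2]<-1([Cl:5])(<-[P:1](C(C)C)(C(C)C)C(C)C)<-[CH2:6]=[CH:4]1c1cc2c(c(cn(c2nc1N1CCCC1)CC)C(O)=O)=O`

What happens here is the loss of a beta hydrogen from a palladium alkyl to the metal. Reading the start form, C6 is a terminal carbon bonded to Pd2, and C4 next to it carries H4 and the aromatic ring system. The neural network potential OrbMol v2 provided both geometries and energies. The ligands of Pd2 at the start include triisopropylphosphine and chloride. The ring system is a pyridine ring fused to a pyridone ring. The pyridine ring holds C4 on one carbon and, on the neighbouring carbon beside the ring nitrogen, a pyrrolidine ring attached through its nitrogen. The pyridone ring carries an ethyl group on nitrogen, a ketone and a carboxylic acid. All of that stays put through the step, and the action sits at Pd2, C4, C6 and H4. In the drawing Pd2-H4 forms while C4-H4 breaks; C4 joins Pd2 as part of the bound alkene.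

A few things stay open. Is H4 already touching the metal before the step begins? At the start H4 and C4 are held by Pd2 in an agostic contact, which the drawing omits. Which atoms sit opposite which on the metal? On Pd2, C6 lies opposite P1 at the start and the former H4 opposite Cl5 at the end; rearranged forms were not examined.

Now the shape. How far has the hydrogen travelled at the top? C4-H4 is 1.23 Å at the outset and 1.63 Å at the top. Pd2-H4 is 1.57 Å at the top and 1.53 Å at the finish. Does the metal keep hold of the carbons? Pd2-C4 goes from 2.27 Å at the outset to 2.25 Å at the top. At the top Pd2-C6 comes to 2.13 Å; it is 2.02 Å at the outset and 2.29 Å at the finish. Does the alkene take form along the way? C6-C4 is 1.47 Å at the outset, 1.40 Å at the top and 1.36 Å at the finish. What do the other ligands do? At the outset Pd2-P1 is 2.37 Å, at the top 2.31 Å, at the finish 2.26 Å. Pd2-Cl5 is 2.33 Å at the outset, 2.37 Å at the top and 2.43 Å at the finish.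

Energies next, with the method notes first. OrbMol v2 approximates ωB97M-V/def2-TZVPD; a small network taught at this level on like steps corrected its electronic energies. Zero-point energy is left out of the electronic energies, and a hydrogen moves in this step. Barriers start from the starting form, as gas-phase electronic energy. The step climbs over a 1.3 kcal/mol barrier. The barrier comes from one initial conformer. Counted from the start, the final form is 10.6 kcal/mol lower. For my notes, in one direction, forward or back, the barrier lies near the method's error. The other steps of the cycle were not calculated.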